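What sits on the reacting atoms? The reactant `C[C:9]1([CH:8]=O)[C:2](N)(O)[CH2:3]1` is a three-membered ring of C9, C2 and C3. C9 bears a methyl group and the formyl group, whose carbon is C8. C2 bears an amino group and a hydroxy group. C3 is a plain methylene carbon.

Which bonds have to change to reach `C/[C:9](=[C:2](\N)O)[CH2:3][CH:8]=O`? In the product the ring is gone and the formyl carbon is attached to the methylene carbon. The ring bond C3-C2 breaks. The bond C9-C8 breaks as well. A new bond C3-C8 forms. The ring bond C2-C9 rises to a double bond, which in the product carries the amino and hydroxy groups on one carbon and the methyl group on the other. The four atoms C2, C3, C8 and C9 make up the reacting ring at the saddle point.

What would one expect from the drawings alone? The forecaster reasoned that loosening the ring bond would put positive character on C2, where the lone pairs of nitrogen and oxygen could support it. It reasoned that C3 would take on carbanion-like character and would then attack the carbonyl carbon next door. The forecaster pictured the formyl group sliding over in a bridged arrangement, so that the bond holding it to C9 would be partly stretched at the saddle point. The opening of the ring was expected to be the more advanced of the two cleavages. The forecaster thought that the polarisation by the substituents should bring the barrier down, but that reorganising three bonds at once would still cost something.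

How long are the three bonds at the saddle point? The calculation gives 2.34 Å for C3-C2 and 1.52 Å for C9-C8 and 1.87 Å for C3-C8 at the transition state. On the ring bond: the forecast of 2.15 Å for C3-C2 was 0.19 Å too short. On the bond to the formyl carbon: the forecast of 1.85 Å for C9-C8 was 0.33 Å too long.

How far has each bond changed there? A word on the measure is needed: the bond orders are of Wiberg's kind, in the IAO basis and the charges are IAO charges, at B3LYP-D3(BJ)/def2-SVP on the data set's geometries. For the ring bond, C3-C2 stands at 76% of its change in bond order at the transition state, and for the new bond, C3-C8 stands at 52% of its change in bond order. For the bond that holds the formyl group, C9-C8 stands at 11% of its change in bond order. On the two breaking bonds: the blind forecast that C3-C2 would be further along than C9-C8 at the transition state holds: C3-C2 is further along than C9-C8 at the transition state.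

Where does the charge sit in this picture? The calculation gives C2 with a charge of 0.41 e at the transition state and C3 with a charge of -0.43 e. The formyl carbon appears as C8 with a charge of 0.20 e.

What does the saddle point look like as a whole? Over the three bonds, on average the three forming and breaking bonds stand at 47% of their change in bond order, and the transition state is central.

How high is the barrier? The convention comes before the number: barriers are counted from the reactant as the data set optimised it on its own; unless something else is named they are given in electronic energy, in the gas phase, at B3LYP-D3/TZVP. The RGD1 data set gives the energies, at B3LYP-D3/TZVP; ours, on the set's geometries, are the bond orders and charges, at B3LYP-D3(BJ)/def2-SVP; the set assigned the saddle point to this reaction with a trained classifier, and it reports no path followed from it at a DFT level. The data set lists this step in the opposite direction: the side told here as the reactant is the one that it lists as the product, and the barrier told here is counted from the data set's own energies of the saddle point and of that side. The calculation gives a barrier of 59.5 kcal/mol in electronic energy at B3LYP-D3/TZVP in the gas phase (above the reactant as the data set optimised it on its own). On this height: the blind forecast of 30.0 kcal/mol for the barrier in electronic energy at B3LYP-D3/TZVP in the gas phase (above the reactant as the data set optimised it on its own) was 29.5 kcal/mol too low.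

How do the two sides compare? The calculation gives a reaction energy of -11.5 kcal/mol in electronic energy at B3LYP-D3/TZVP in the gas phase (between the molecules of the two sides, each as the data set optimised it on its own). For the way back it gives a reverse barrier of 71.0 kcal/mol in electronic energy at B3LYP-D3/TZVP in the gas phase (above the product as the data set optimised it on its own).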